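The forecaster could see the drawn structures, the bonds that change, the level, the medium and what was asked, and it could see no number of the calculation. The drawing is `C[Si](C)(C)C[N:7]=[N+:6]=[N-:3].C[C:5]#[CH:8]>>C[Si](C)(C)C[n:7]1[n:6][n:3][cH:8][c:5]1C`. The step drawn here, read from left to right, is a 1,3-dipolar cycloaddition of an azide to an alkyne. Partner A is `C[Si](C)(C)C[N:7]=[N+:6]=[N-:3]`, which bears N3, N6 and N7, and partner B is `[CH:8]#[C:5]C`, which bears C5 and C8.

What stands in the structures? N7 carries the methylene carbon that bears the trimethylsilyl group. C5 carries the methyl group and C8 carries a hydrogen. Two bonds form, N7-C5 and N3-C8. The product holds a five-membered ring of three nitrogens and two carbons, and in that ring C5 is bonded to N7.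

How high should the barrier be? The forecaster reasoned that neither partner carried a strongly withdrawing or donating group. It expected no push-pull acceleration. The forecaster reasoned that the methyl group on C5 would come close to the silylmethyl chain. It expected a small penalty from that contact. The barrier should then lie a little above that of the bare parent reaction.

What should the saddle point look like? The forecaster expected both forming bonds to be long. It expected the two substituents to hinder N7-C5 and make it the longer one. N3-C8 should be somewhat shorter, between the two less encumbered termini. The forecaster concluded that the transition state would be early, with the ring still open and little charge reorganisation.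

So how high is the barrier? Unless something else is named, an energy here is an electronic energy with zero-point energy at ωB97M-V/def2-TZVP on geometries from B3LYP-D3(BJ)/def2-SVP in the gas phase and a barrier is counted from the complex of the two partners. The climb comes apart by partner. The 19.2 kcal/mol of electronic energy to distort partner A, the 8.1 kcal/mol of electronic energy to distort partner B and the electronic interaction energy of -13.3 kcal/mol between them add up to the barrier of 14.0 kcal/mol in electronic energy above the separated molecules at B3LYP-D3(BJ)/def2-SVP in the gas phase. The calculation arrives at a barrier that comes to 24.3 kcal/mol above the complex of the two partners, in electronic energy with zero-point energy at ωB97M-V/def2-TZVP//B3LYP-D3(BJ)/def2-SVP in the gas phase. The blind forecast of 26.0 kcal/mol for the barrier in electronic energy with zero-point energy above the complex of the two partners at ωB97M-V/def2-TZVP//B3LYP-D3(BJ)/def2-SVP in the gas phase was 1.7 kcal/mol too high, which counts as a hit.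

What lies at the far end of the path? The two minima are separated by a -67.5 kcal/mol reaction energy between the minima at the two ends of the path, in electronic energy with zero-point energy at ωB97M-V/def2-TZVP//B3LYP-D3(BJ)/def2-SVP in the gas phase.

Which frontier pairing lies closer in energy? The gap from the HOMO of partner A to the LUMO of partner B at B3LYP-D3(BJ)/def2-SVP, 7.8 eV, is larger than the gap from the HOMO of partner B to the LUMO of partner A at B3LYP-D3(BJ)/def2-SVP, 6.7 eV.

How long are the forming bonds at the saddle point? The optimised structure has an N7-C5 distance of 2.23 Å at the transition state. The forecast of 2.25 Å for N7-C5 was 0.02 Å too long, which counts as a hit. The other forming bond shows an N3-C8 distance of 2.14 Å. The forecast of 2.15 Å for N3-C8 was 0.01 Å too long, which counts as a hit. The closed ring has an N7-C5 distance of 1.36 Å at the product end of the path and an N3-C8 distance of 1.36 Å.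

What moves at the saddle point? The structure has a single imaginary frequency of 440i cm-1. N7-C5 makes up 36% of the stretching of the two forming bonds in the imaginary mode, and N3-C8 makes up 64% of the stretching of the two forming bonds in the imaginary mode.

How do the bonds change along the path? Along the path the bonds change in one stage.

Charges are IAO charges and bond orders are Wiberg bond orders in the IAO basis, at B3LYP-D3(BJ)/def2-SVP. How far have the bonds come at the saddle point? The two new contacts stand at an N7-C5 bond order of 0.26 at the transition state and an N3-C8 bond order of 0.32. The bonds already present in the partners have an N7-N6 bond order of 1.48, an N6-N3 bond order of 2.07 and a C5-C8 bond order of 2.53. The two forming bonds have made 22% of their change in bond order on average. The pair of forming bonds also shows a synchronicity of 0.93 at the transition state. At the transition state, N3-C8 and N7-C5 are about equally far along. The blind forecast that the transition state would be early holds: this is an early transition state.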